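`COc1cccc[c:8]1[O:5]/[CH:3]=[N:4]/C`

The bond to make is C8-N4 and the bond to break is C8-O5, as drawn in `COc1cccc[c:8]1[O:5]/[CH:3]=[N:4]/C>>COc1cccc[c:8]1[N:4](C)[CH:3]=[O:5]`. As drawn, from left to right, this step is a Chapman rearrangement.

On the left stands an aryl imidate, a neutral molecule built on a benzene ring. C8 is the ring carbon that carries O5, and the ring carbon next to C8 bears a methoxy group. O5 has a single bond to C8 and a single bond to C3. C3 carries one hydrogen and a double bond to N4. N4 has two carbon neighbours, C3 and the carbon of its methyl group.

On the right stands a formamide, also neutral and an isomer of the imidate. Its nitrogen, N4, has three carbon neighbours: the methyl carbon, C3 and the ring carbon C8. The new C8-N4 bond gives N4 the third of these. With C8-O5 gone, O5 is bonded to C3 alone, and O5-C3 rises to a double bond. C3-N4 drops to a single bond. C3 is now a formyl carbon, with O5 as its carbonyl oxygen and N4 as its amide nitrogen. C8 has nitrogen as its partner where the imidate has oxygen.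

The two levels differ in how the energy is computed, not in the structures: the geometries are those of B3LYP-D3(BJ)/def2-SVP; reaction energies are differences between the reactant and the product, each at its lowest located minimum; electronic energies in the gas phase are used throughout. At M06-2X/def2-TZVP this step's reaction energy is -19.5 kcal/mol; at ωB97M-V/def2-TZVP it is -20.2 kcal/mol: a shift of -0.7 kcal/mol. Within the class, over 151 counted steps, the median shift is -1.2 kcal/mol, with eight of ten between -1.7 kcal/mol and -0.7 kcal/mol; this step, one of those counted, lies at the upper end of that span. For a further step of this class, the reaction energy at ωB97M-V/def2-TZVP is estimated as the one at M06-2X/def2-TZVP less 1.2 kcal/mol, allowing 0.5 kcal/mol (how far that span reaches from its median); that margin is on the change of level alone. On this step: -19.5 kcal/mol less 1.2 kcal/mol gives -20.7 kcal/mol, against -20.2 kcal/mol at ωB97M-V/def2-TZVP, a gap of 0.5 kcal/mol, inside the margin.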